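Bonds to make and break in `C/[C:9]([CH:6]=[O:7])=[C:8](\N)[OH:4]>>C[C:9]#[C:8]N.[O:7]=[CH:6][OH:4]`: C6-O4 has to form, C9-C6 and C8-O4 have to break. The steps of one class all share one pattern of changing bonds between the same elements; in this step a carbon-oxygen bond forms, a carbon-carbon bond breaks, a carbon-oxygen bond breaks and a carbon-carbon double bond becomes a triple bond; the members are steps that start from one molecule, taken from a public data set and computed anew. Membership goes by the changing bonds and by which of them share an atom, not by what else the molecule bears; the largest member has 10 non-hydrogen atoms.

The reactant `C/[C:9]([CH:6]=[O:7])=[C:8](\N)[OH:4]` is a single open-chain molecule built round the C8-C9 double bond, and all four positions on that bond are taken by groups other than hydrogen. C9 carries a methyl group and a formyl group; C6 is the formyl carbon, with its own hydrogen and its double bond to O7. C8 carries an amino group and the hydroxyl group, whose oxygen is O4. As drawn, the hydroxyl group and the formyl group stand on the same side of the double bond, and the methyl and amino groups share the other side. Nothing carries a formal charge. At the saddle point, four of the five labelled atoms, C6, O4, C8 and C9, form a ring, and O7 lies outside it. Two molecules come out. `C[C:9]#[C:8]N` has a triple bond between C8 and C9, with the amino group on C8 and the methyl group on C9. `[O:7]=[CH:6][OH:4]` is formic acid, where C6 now bears O4 as a hydroxyl group, alongside O7 and its hydrogen.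

Both barriers are electronic energies in the gas phase, counted from the minimum at the reactant end of the path, on geometries from B3LYP-D3(BJ)/def2-SVP. -2.5 kcal/mol: by so much this step's barrier moves from M06-2X/def2-TZVP, 89.3 kcal/mol, to ωB97M-V/def2-TZVP, 86.8 kcal/mol. In its class, 87 steps computed alike, the same change comes to -2.3 kcal/mol in the median and to between -3.5 kcal/mol and -1.5 kcal/mol in eight of ten: this step lies inside that span. Add the class's median to a barrier at M06-2X/def2-TZVP: in eight of ten or more of these steps the sum lay within 1.2 kcal/mol of the barrier at ωB97M-V/def2-TZVP; on a next step of the class allow for as much. This step's own barriers, 89.3 kcal/mol at M06-2X/def2-TZVP and 86.8 kcal/mol at ωB97M-V/def2-TZVP, differ by 2.5 kcal/mol; with the median added the sum reads 87.0 kcal/mol and misses by 0.2 kcal/mol: within the allowance. The 87 steps counted include this step.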